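In `N#CC[C:5]1=[CH:1][CH2:9][O:8][S@:2](=O)[CH2:4]1` the ring carbon C5 bears a cyanomethyl group and is double-bonded to C1. C1 is joined to the methylene carbon C9, which carries O8, and the other ring neighbour of C5 is the methylene carbon C4, which carries S2. O8 and S2 are bonded to each other, S2 bears a second oxygen, and these six atoms make up the ring. The reaction as drawn is `N#CC[C:5]1=[CH:1][CH2:9][O:8][S@:2](=O)[CH2:4]1>>N#CC[C:5]([CH:1]=[CH2:9])=[CH2:4].O=[S:2]=[O:8]`. The step drawn here, read from left to right, is a retro-hetero-Diels-Alder loss of sulfur dioxide from a sultine to a diene. In the same step C4-S2 and C9-O8 break, C4-C5 and C1-C9 rise to double bonds, C5-C1 drops to a single bond, and O8-S2 gains double-bond character. At the transition state the reacting atoms form a ring of six atoms, in the endo arrangement.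

The forecaster reasoned that the two breaking bonds would be weak, polar single bonds. The forecaster reasoned that partial charge or radical character at C4 and C9 should spread over the growing diene. The forecaster judged that the cyanomethyl group should change neither the barrier nor the thermochemistry much. The forecaster reasoned that the driving force would be the formation of the conjugated diene and of sulfur dioxide against the loss of two sigma bonds. It expected an uphill reaction in electronic energy and a barrier well above the reaction energy.

Unless something else is named, an energy here is an electronic energy at ωB97M-V/def2-TZVP on geometries from B3LYP-D3(BJ)/def2-SVP in the gas phase, and a barrier is counted from the reactant at its lowest located minimum. The calculation arrives at a barrier in electronic energy above the reactant at its lowest located minimum at ωB97M-V/def2-TZVP//B3LYP-D3(BJ)/def2-SVP in the gas phase that comes to 23.7 kcal/mol. The blind forecast of 26.0 kcal/mol for the barrier in electronic energy above the reactant at its lowest located minimum at ωB97M-V/def2-TZVP//B3LYP-D3(BJ)/def2-SVP in the gas phase came out 2.3 kcal/mol too high.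

Next in the sequence stands a barrier in electronic energy with zero-point energy above the reactant at its lowest located minimum at ωB97M-V/def2-TZVP//B3LYP-D3(BJ)/def2-SVP in the gas phase that comes to 21.8 kcal/mol. The enthalpy of activation is the difference in enthalpy between the transition state and the reactant, which is the electronic energy difference corrected for zero-point energy and thermal motion. Enthalpy comes next, with a barrier in enthalpy above the reactant at its lowest located minimum at ωB97M-V/def2-TZVP//B3LYP-D3(BJ)/def2-SVP in the gas phase that comes to 21.9 kcal/mol. The free-energy treatment opens with a barrier in free energy (harmonic, 1 atm) above the reactant at its lowest located minimum at ωB97M-V/def2-TZVP//B3LYP-D3(BJ)/def2-SVP in the gas phase that comes to 22.0 kcal/mol. The treatment of low modes brings a barrier in free energy (low modes after Grimme, 1 atm) above the reactant at its lowest located minimum at ωB97M-V/def2-TZVP//B3LYP-D3(BJ)/def2-SVP in the gas phase that comes to 21.8 kcal/mol. Changing the standard state gives a barrier in free energy (harmonic, 1 M) above the reactant at its lowest located minimum at ωB97M-V/def2-TZVP//B3LYP-D3(BJ)/def2-SVP in the gas phase that comes to 22.0 kcal/mol and a barrier in free energy (low modes after Grimme, 1 M) above the reactant at its lowest located minimum at ωB97M-V/def2-TZVP//B3LYP-D3(BJ)/def2-SVP in the gas phase that comes to 21.8 kcal/mol.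

The same structures can be taken to other levels: keeping the structures of the saddle point and of the minima on both sides as B3LYP-D3(BJ)/def2-SVP gave them, the barrier in electronic energy above the reactant at its lowest located minimum in the gas phase is 19.4 kcal/mol at B3LYP-D3(BJ)/def2-SVP, 19.8 kcal/mol at B3LYP/6-31G(d), 24.4 kcal/mol at M06-2X/def2-TZVP, 23.2 kcal/mol at ωB97X-D/def2-TZVP and 23.7 kcal/mol at ωB97M-V/def2-TZVP. Set against the level that supplied the geometries, going from B3LYP-D3(BJ)/def2-SVP to B3LYP/6-31G(d)//B3LYP-D3(BJ)/def2-SVP, in electronic energy in the gas phase, moves the barrier, counted from the reactant at its lowest located minimum, by 0.4 kcal/mol, which counts as about the same. In the same comparison, going from B3LYP-D3(BJ)/def2-SVP to M06-2X/def2-TZVP//B3LYP-D3(BJ)/def2-SVP, in electronic energy in the gas phase, raises the barrier, counted from the reactant at its lowest located minimum, by 5.0 kcal/mol, and going from B3LYP-D3(BJ)/def2-SVP to ωB97X-D/def2-TZVP//B3LYP-D3(BJ)/def2-SVP, in electronic energy in the gas phase, raises the barrier, counted from the reactant at its lowest located minimum, by 3.8 kcal/mol.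

Continuum solvent enters last. Going from the gas phase to a conductor-like polarizable continuum model of toluene at B3LYP-D3(BJ)/def2-SVP, in electronic energy, moves the barrier, counted from the reactant at its lowest located minimum, by 0.4 kcal/mol, which counts as about the same, and going from the gas phase to the SMD (solvation model based on density) continuum model of toluene at B3LYP-D3(BJ)/def2-SVP, in electronic energy, moves the barrier, counted from the reactant at its lowest located minimum, by 0.8 kcal/mol, which counts as about the same. Of the remaining two models, going from the gas phase to a conductor-like polarizable continuum model of acetonitrile at B3LYP-D3(BJ)/def2-SVP, in electronic energy, moves the barrier, counted from the reactant at its lowest located minimum, by 0.6 kcal/mol, which counts as about the same, and going from the gas phase to the SMD (solvation model based on density) continuum model of acetonitrile at B3LYP-D3(BJ)/def2-SVP, in electronic energy, moves the barrier, counted from the reactant at its lowest located minimum, by 0.9 kcal/mol, which counts as about the same.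

The path closes with a 5.7 kcal/mol reaction energy in electronic energy between the minima at the two ends of the path at ωB97M-V/def2-TZVP//B3LYP-D3(BJ)/def2-SVP in the gas phase. The geometry's own level has a 7.7 kcal/mol reaction energy in electronic energy between the minima at the two ends of the path at B3LYP-D3(BJ)/def2-SVP in the gas phase. Full separation brings an 8.8 kcal/mol reaction energy in electronic energy between the separate, relaxed molecules of the two sides at ωB97M-V/def2-TZVP//B3LYP-D3(BJ)/def2-SVP in the gas phase. The blind forecast of 8.0 kcal/mol for the reaction energy in electronic energy between the separate, relaxed molecules of the two sides at ωB97M-V/def2-TZVP//B3LYP-D3(BJ)/def2-SVP in the gas phase came out 0.8 kcal/mol too low, which counts as a hit.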